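The question is how the step `CC(=O)[CH:1]=[N+:2]=[N-:6].c1coc(C[C:3]#[CH:4])n1>>CC(=O)[C@@H:1]1[N:2]=[N:6][C:3](Cc2ncco2)=[CH:4]1` runs along its path, from the reactant end to the product end.

C1-C4 and N6-C3 are the two bonds that have to be made, and no bond has to be broken outright. C1-N2 drops to a single bond, and C4-C3 goes from the triple bond of the alkyne to a double bond in the new ring. N2-N6 is drawn double on both sides. The formal plus on N2 and the formal minus on N6 stand on neither atom in the drawn product. In the diazo partner C1 is bound to N2 and N2 to N6, so this chain supplies three ring atoms, and the alkyne supplies C3 and C4. C1 and N6 are the two ends of the chain: C1 binds C4, and N6 binds C3. C1 carries the carbonyl group and one hydrogen, C4 carries its hydrogen, and C3 carries the methylene group that leads on to the oxazole ring of the alkyne partner. The ring of the drawn product has five atoms, and C1 is its one ring carbon with single bonds only.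

The step drawn here, read from left to right, is a 1,3-dipolar cycloaddition of a diazo compound to an alkyne.

Here the level is B3LYP-D3(BJ)/def2-SVP in the gas phase, energies are told in electronic energy and a barrier is measured from the complex of the two partners, save where something else is named. Further, charges are IAO charges and bond orders are Wiberg bond orders in the IAO basis.

The atoms to watch are C1 and C4 on one side, N6 and C3 on the other. The point at 4% of the stretch of the path in which the bonds change has an electronic energy at B3LYP-D3(BJ)/def2-SVP in the gas phase of 11.7 kcal/mol above the complex of the two partners, with 2.52 Å for C1-C4 (bond order 0.07), 2.54 Å for N6-C3 (0.06).

Where does the transition state lie? The transition state is reached at 32% of the stretch of the path in which the bonds change.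

How high is the barrier? The calculation gives a barrier that comes to 20.0 kcal/mol above the complex of the two partners, in electronic energy at B3LYP-D3(BJ)/def2-SVP in the gas phase. Beside it stands a barrier that comes to 22.0 kcal/mol above the complex of the two partners, in electronic energy at ωB97M-V/def2-TZVP//B3LYP-D3(BJ)/def2-SVP in the gas phase.

Is this transition state early or late? At the transition state the two forming bonds stand, on average, at 28% of their change in bond order; under 40% counts as early and over 60% as late, so it is early; the per cent of the stretch measures something else, the place on the way. There the reacting atoms form a ring of five atoms, and the structure is s-trans: the non-reacting carbonyl group on C1 has its oxygen on the side of its bond to C1 away from the double bond C1-N2. The path runs in one stage.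

What do C1-C4 and N6-C3 look like close to the end of the stretch? The point at 98% of the stretch of the path in which the bonds change has an electronic energy at B3LYP-D3(BJ)/def2-SVP in the gas phase of 34.8 kcal/mol below the complex of the two partners, with 1.53 Å for C1-C4 (bond order 0.99), 1.55 Å for N6-C3 (0.99). From the point at 98% of that stretch the energy has 6.7 kcal/mol yet to fall to the minimum at the product end of the path. The step has a reaction energy that comes to -41.5 kcal/mol between the minima at the two ends of the path, in electronic energy at B3LYP-D3(BJ)/def2-SVP in the gas phase.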